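In `C[CH2:9][OH:3].COC[C:4](c1ccoc1)=[O:6]>>C[CH:9]=[O:3].COC[C@H:4](c1ccoc1)[OH:6]`, H9-C4 and H3-O6 form and H9-C9 and O3-H3 break. As drawn, from left to right, this step is an uncatalysed transfer of two hydrogens from an alcohol to a carbonyl group. Both transferred hydrogens start on the alcohol `C[CH2:9][OH:3]`: H3 is bonded to O3, and H9 to C9, the carbon that bears O3. Both end on the carbonyl group of the ketone `COC[C:4](=[O:6])c1ccoc1`, the former H9 on C4 and the former H3 on O6. C4 also carries a methoxymethyl group and a five-membered ring that holds one oxygen. C9-O3 rises to a double bond and C4-O6 drops to a single bond, which leaves the aldehyde `CC=O` and the alcohol `COC[C@@H:4]([OH:6])c1ccoc1`, in which C4 is a stereocentre.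

The saddle point of this step and the minima on both sides were optimised at B3LYP-D3(BJ)/def2-SVP, and every other level named here is a single point on those structures. How high is the barrier, what is the reaction energy, and what do these two quantities come to at each of the other levels? The setting, unless another is named: electronic energy, B3LYP-D3(BJ)/def2-SVP, the gas phase, with a barrier measured from the separated molecules. For the saddle point, the calculation finds a 20.9 kcal/mol barrier above the separated molecules, in electronic energy at B3LYP-D3(BJ)/def2-SVP in the gas phase. The two sides of the step are separated by a reaction energy of 4.8 kcal/mol between the separate, relaxed molecules of the two sides, in electronic energy at B3LYP-D3(BJ)/def2-SVP in the gas phase.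

Two other basis sets come next. With the first of them, the same structures yield a 24.8 kcal/mol barrier above the separated molecules, in electronic energy at B3LYP-D3(BJ)/6-31G(d)//B3LYP-D3(BJ)/def2-SVP in the gas phase. The two sides then stand apart by a reaction energy of 5.7 kcal/mol between the separate, relaxed molecules of the two sides, in electronic energy at B3LYP-D3(BJ)/6-31G(d)//B3LYP-D3(BJ)/def2-SVP in the gas phase. Set against B3LYP-D3(BJ)/def2-SVP, B3LYP-D3(BJ)/6-31G(d)//B3LYP-D3(BJ)/def2-SVP raises the barrier, counted from the separated molecules, by 3.9 kcal/mol; both barriers are in electronic energy in the gas phase. The second basis set yields a 26.2 kcal/mol barrier above the separated molecules, in electronic energy at B3LYP-D3(BJ)/def2-TZVP//B3LYP-D3(BJ)/def2-SVP in the gas phase. For the two sides, the same geometries yield a reaction energy of 5.0 kcal/mol between the separate, relaxed molecules of the two sides, in electronic energy at B3LYP-D3(BJ)/def2-TZVP//B3LYP-D3(BJ)/def2-SVP in the gas phase. Set against B3LYP-D3(BJ)/def2-SVP, B3LYP-D3(BJ)/def2-TZVP//B3LYP-D3(BJ)/def2-SVP raises the barrier, counted from the separated molecules, by 5.3 kcal/mol; both barriers are in electronic energy in the gas phase.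

Two other functionals complete the series. The first of them yields an 18.3 kcal/mol barrier above the separated molecules, in electronic energy at PBE0-D3(BJ)/def2-SVP//B3LYP-D3(BJ)/def2-SVP in the gas phase. Its value for the two sides is a reaction energy of 4.5 kcal/mol between the separate, relaxed molecules of the two sides, in electronic energy at PBE0-D3(BJ)/def2-SVP//B3LYP-D3(BJ)/def2-SVP in the gas phase. Set against B3LYP-D3(BJ)/def2-SVP, PBE0-D3(BJ)/def2-SVP//B3LYP-D3(BJ)/def2-SVP lowers the barrier, counted from the separated molecules, by 2.6 kcal/mol; both barriers are in electronic energy in the gas phase. The second yields a 24.2 kcal/mol barrier above the separated molecules, in electronic energy at ωB97X-D/def2-SVP//B3LYP-D3(BJ)/def2-SVP in the gas phase. Its value for the two sides is a reaction energy of 4.2 kcal/mol between the separate, relaxed molecules of the two sides, in electronic energy at ωB97X-D/def2-SVP//B3LYP-D3(BJ)/def2-SVP in the gas phase. Set against B3LYP-D3(BJ)/def2-SVP, ωB97X-D/def2-SVP//B3LYP-D3(BJ)/def2-SVP raises the barrier, counted from the separated molecules, by 3.3 kcal/mol; both barriers are in electronic energy in the gas phase.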